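`CO[C:1]1=[CH:8]C[CH:7]=[CH:6]1.N#C[C:2]#[C:4]C#N`

The bonds change within a ring of six atoms at the saddle point: C1, C6, C7 and C8 of `COC1=CCC=C1` and C2 and C4 of `N#CC#CC#N`. The labelled structures, `CO[C:1]1=[CH:8]C[CH:7]=[CH:6]1` and `N#C[C:2]#[C:4]C#N`, give the connections. In the diene, C8 is doubly bonded to C1, C1 is singly bonded to C6, and C6 is doubly bonded to C7. C1 bears the methoxy group. An unlabelled methylene carbon links C7 and C8 and closes the five-membered carbocycle. In the second molecule, C2 and C4 share a triple bond, and each of them carries a cyano group.

The product `CO[C:1]1=[CH:6][C@@H:7]2C[C@H:8]1[C:2](C#N)=[C:4]2C#N` tells what has to happen. C8-C2 forms. C7-C4 forms. C8-C1 drops to a single bond, and so does C6-C7. C1-C6 rises to a double bond. The triple bond of the alkyne is a double bond in the product. The methylene carbon takes no part in the bond changes; in the product it bridges C7 and C8, so the product is bicyclic. The methoxy group stays on C1, which lies next to C8, and the two cyano groups stay on C2 and C4.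

The saddle point and the minima on both sides were optimised at B3LYP-D3(BJ)/def2-SVP in the gas phase; every other level named below is a single point on those geometries. How high is the barrier at the level of the geometries? What does each of the other levels give for it? By how much does each of them differ from the geometries' own level?

A convention comes before any energy: what follows is electronic energy at B3LYP-D3(BJ)/def2-SVP in the gas phase wherever nothing else is named, with each barrier counted from the separated molecules. For the approach of the two molecules the calculation finds a barrier of 4.2 kcal/mol in electronic energy above the separated molecules at B3LYP-D3(BJ)/def2-SVP in the gas phase. Without the correction term in its name, and with the same basis set, the single points yield a barrier of 13.4 kcal/mol in electronic energy above the separated molecules at B3LYP/def2-SVP//B3LYP-D3(BJ)/def2-SVP in the gas phase. The next level in the series leads to a barrier of 11.6 kcal/mol in electronic energy above the separated molecules at B3LYP/6-31G(d)//B3LYP-D3(BJ)/def2-SVP in the gas phase. The remaining level has a barrier of 6.7 kcal/mol in electronic energy above the separated molecules at M06-2X/6-31G(d)//B3LYP-D3(BJ)/def2-SVP in the gas phase.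

The reaction energies are taken in the same order of levels. The geometries' own level has a -41.7 kcal/mol reaction energy in electronic energy between the separate, relaxed molecules of the two sides at B3LYP-D3(BJ)/def2-SVP in the gas phase. Next stands a -33.4 kcal/mol reaction energy in electronic energy between the separate, relaxed molecules of the two sides at B3LYP/def2-SVP//B3LYP-D3(BJ)/def2-SVP in the gas phase. Then comes a -34.9 kcal/mol reaction energy in electronic energy between the separate, relaxed molecules of the two sides at B3LYP/6-31G(d)//B3LYP-D3(BJ)/def2-SVP in the gas phase. The series ends with a -46.5 kcal/mol reaction energy in electronic energy between the separate, relaxed molecules of the two sides at M06-2X/6-31G(d)//B3LYP-D3(BJ)/def2-SVP in the gas phase.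

Now the shifts of the barrier against the geometries' own level. Going from B3LYP-D3(BJ)/def2-SVP to B3LYP/def2-SVP//B3LYP-D3(BJ)/def2-SVP, in electronic energy in the gas phase, raises the barrier, counted from the separated molecules, by 9.2 kcal/mol. Going from B3LYP-D3(BJ)/def2-SVP to B3LYP/6-31G(d)//B3LYP-D3(BJ)/def2-SVP, in electronic energy in the gas phase, raises the barrier, counted from the separated molecules, by 7.5 kcal/mol. Going from B3LYP-D3(BJ)/def2-SVP to M06-2X/6-31G(d)//B3LYP-D3(BJ)/def2-SVP, in electronic energy in the gas phase, raises the barrier, counted from the separated molecules, by 2.5 kcal/mol.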